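Of the two hydrogens that change partners in the step drawn below, which one sits closer to its new oxygen at the saddle point?

The step as drawn: `Cc1cc(C)c2c(c1O)[C@H]([N@@H+:8](CCN1CCN(c3cccc(Cl)c3)CC1)[C@@](C)(Oc1ccccc1)[O-:7])C(C)(C)C2.[c:4]1([nH:6]cccc1)=[O:2]>>c1(C)c2CC(C)(C)[C@@H]([N:8]([C@@](C)(Oc3ccccc3)[OH:7])CCN3CCN(c4cc(ccc4)Cl)CC3)c2c(c(C)c1)O.[OH:2][c:4]1[n:6]cccc1`.

In the substrate, H8 sits on N8, and N8 carries a formal positive charge. O7 carries a formal negative charge. N8 and O7 share one carbon, and that carbon also holds a methyl group and a phenoxy group. N8 also bears a two-carbon chain running to a piperazine with a chlorophenyl group on it, and a ring carbon whose neighbour holds two methyl groups. In the pyridone, H6 sits on N6, and O2 is double-bonded to C4, the neighbour of N6 in the ring.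

Reading the two sides against each other, O7-H6 forms, H8-O2 forms, N8-H8 breaks and N6-H6 breaks, and O2-C4 turns into a single bond. So the pyridone gives up H6 at N6 and takes up H8 at O2. The drawing shows a proton relay through 2-pyridone which converts a zwitterionic tetrahedral adduct into the neutral one.

The drawing leaves several things open. How far has each hydrogen moved from its old atom at the saddle point? Has the pyridone given up H6 to the same degree as it has taken up H8? Which oxygen holds its new hydrogen closer?

In the reactants, the two bonds that break show N8-H8 measuring 1.04 Å at the start of the path and N6-H6 measuring 1.05 Å at the reactant end of the path. For those same two bonds, N8-H8 in the transition structure, 1.23 Å, is shorter than N6-H6, 1.62 Å. For the two bonds that form, O7-H6 in the transition structure, 1.03 Å, is shorter than H8-O2, 1.29 Å. In the products, the new bonds show O7-H6 of length 0.99 Å at the product end of the path and H8-O2 measuring 1.00 Å at the product end of the path.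

How much bonding do the saddle-point lengths stand for? Bond orders are Wiberg values, taken from GFN2-xTB. The two bonds that form show an O7-H6 bond order of 0.72 at the transition state and an H8-O2 bond order of 0.37. The two that break show an N8-H8 bond order of 0.50 and an N6-H6 bond order of 0.14. And the carbon-oxygen bond of the pyridone? The computed saddle point shows an O2-C4 bond order of 1.28.

That leaves the energy: how high is the barrier, and where does the step finish? Barriers start from the starting minimum, in gas-phase electronic energy, if nothing else is said; in that minimum the molecules lie together as a single complex. Both geometries and energies were computed with OrbMol v2, a neural network potential. For this step the computation finds a 6.2 kcal/mol barrier. The products come with a 2.2 kcal/mol reaction energy, between the minima at either end, where the products stay together as one complex. A single initial conformer underlies the barrier. The potential approximates ωB97M-V/def2-TZVPD. A fit to DFT on similar steps lowered the energy of the saddle point by three tenths of a kcal/mol.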